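Given `C[C:1](=O)[O:8]/[CH:9]=[CH:3]\[CH:6]=[N:7]\c1cc(F)cc(F)c1>>C[C:1](=O)[N:7](c1cc(F)cc(F)c1)/[CH:6]=[CH:3]\[CH:9]=[O:8]`, the forecaster reasoned that the acetyl group would cross from the oxygen to the nitrogen in one passage, with no charged intermediate on the way. As drawn, from left to right, this step is a 1,5-shift of an acyl group from oxygen to nitrogen. In the reactant the carbonyl carbon C1 of the acetyl group is bonded to O8, O8 is bonded to C9, and the chain runs on through C3 and C6 to N7, which carries the difluorophenyl ring. In the product C1 is bonded to N7 and C9 has become the carbon of an aldehyde. As drawn, C9-O8 rises to a double bond and C6-C3 rises to a double bond, while C3-C9 drops to a single bond and N7-C6 drops to a single bond.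

The forecaster thought that the groups would act in opposite directions. It reasoned that the two fluorine atoms would make N7 a weaker donor and raise the barrier somewhat. It argued that the ester carbon would be reasonably electrophilic. The forecaster also reasoned that a leaving oxygen ending up in a conjugated aldehyde would stabilise the departing fragment. Against this, it expected a cost in conjugation energy from twisting the chain out of its conjugated arrangement. The nitrogen lone pair should also have to reach the carbonyl carbon perpendicular to the carbonyl plane. The forecaster judged the barrier from this balance. It pictured a long forming nitrogen-carbon bond and a stretched carbon-oxygen bond. It expected a fairly synchronous exchange and a central transition state.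

The geometry comes first, starting with the bond that is lost. In the optimised structures the acetyl carbon sits on oxygen with O8-C1 measuring 1.39 Å at the reactant end of the path, and the saddle point of the path has O8-C1 measuring 1.62 Å at the transition state. The forecast of 1.75 Å for O8-C1 is 0.13 Å longer than the calculated value and counts as a hit.

The new bond is the next to examine. The path ends with N7-C1 measuring 1.45 Å at the product end of the path, and the saddle point has N7-C1 measuring 1.84 Å at the transition state. The forecast of 1.95 Å for N7-C1 is 0.11 Å longer than the calculated value and counts as a hit.

The motion across the saddle point can be read from its vibration, which is a single imaginary frequency of 340i cm-1. For the electronic picture, by bond order is meant the Wiberg bond order in the IAO basis, by charge the IAO charge, at B3LYP-D3(BJ)/def2-SVP. In the imaginary mode, N7-C1 makes up 62% of the stretching of the two forming and breaking bonds in the imaginary mode, and O8-C1 makes up 38% of the stretching of the two forming and breaking bonds in the imaginary mode.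

The atoms at the centre of the exchange can then be taken one at a time, each with its two charges. The nitrogen appears as N7 with a charge of -0.27 e at the reactant end of the path and N7 with a charge of -0.19 e at the transition state. The oxygen appears as O8 with a charge of -0.32 e at the reactant end of the path and O8 with a charge of -0.35 e at the transition state. The acetyl carbon appears as C1 with a charge of 0.54 e at the reactant end of the path and C1 with a charge of 0.51 e at the transition state.

Bond orders give the state of each connection at the saddle point. The two bonds at the acetyl carbon show N7-C1 with a bond order of 0.47 and O8-C1 with a bond order of 0.60. The nitrogen end of the chain shows N7-C6 with a bond order of 1.56 and C6-C3 with a bond order of 1.28. The oxygen end of the chain shows C3-C9 with a bond order of 1.48 and C9-O8 with a bond order of 1.33.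

How far has the exchange gone at this point? N7-C1 stands at 48% of its change in bond order, and O8-C1 stands at 38% of its change in bond order. On average the two forming and breaking bonds stand at 43% of their change in bond order, and the calculation has a synchronicity of 0.89 at the transition state. The blind forecast that the transition state would be central holds: the saddle point is central.

The energies remain. For these, the level is ωB97M-V/def2-TZVP//B3LYP-D3(BJ)/def2-SVP in the gas phase and the energies are given in electronic energy, unless something else is named; a barrier is counted from the reactant at its lowest located minimum. The balance between the two sides of the step is a -2.0 kcal/mol reaction energy in electronic energy between the separate, relaxed molecules of the two sides at ωB97M-V/def2-TZVP//B3LYP-D3(BJ)/def2-SVP in the gas phase.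

Continuum treatments of the surroundings enter next, one for each of two media. Going from the gas phase to the SMD (solvation model based on density) continuum model of toluene at B3LYP-D3(BJ)/def2-SVP, in electronic energy, moves the barrier, counted from the reactant at its lowest located minimum, by 0.6 kcal/mol, which counts as about the same. Going from the gas phase to the SMD (solvation model based on density) continuum model of acetonitrile at B3LYP-D3(BJ)/def2-SVP, in electronic energy, moves the barrier, counted from the reactant at its lowest located minimum, by 0.7 kcal/mol, which counts as about the same.

The height of the climb itself comes from five functionals on the same structures. On the geometries optimised at B3LYP-D3(BJ)/def2-SVP, the saddle point's and those of the minima on both sides, the barrier in electronic energy above the reactant at its lowest located minimum in the gas phase comes to 13.7 kcal/mol at B3LYP-D3(BJ)/def2-SVP, 17.2 kcal/mol at M06-2X/6-311+G(d,p), 13.0 kcal/mol at PBE0-D3(BJ)/def2-SVP, 16.0 kcal/mol at ωB97X-D/6-311+G(d,p) and 16.7 kcal/mol at ωB97M-V/def2-TZVP. The blind forecast of 27.0 kcal/mol for the barrier in electronic energy above the reactant at its lowest located minimum at ωB97M-V/def2-TZVP//B3LYP-D3(BJ)/def2-SVP in the gas phase lies 10.3 kcal/mol over the calculated value.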